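`CC(=O)N(C)c1ccc[c:6](-[c:7]2[n:2][o:1][c:3](=O)[o:5]2)c1`

Let us begin with what sits on the board. The reactant carries a five-membered ring. Its atoms run C7, N2, O1, C3, O5, and C7 bears the aryl carbon C6 outside the ring. O1 and O5 both sit on C3, which also carries a carbonyl oxygen, and N2 is the neighbour of C7 on one side and of O1 on the other. The aryl ring holds an amide group meta to C6. We write the whole step as `CC(=O)N(C)c1ccc[c:6](-[c:7]2[n:2][o:1][c:3](=O)[o:5]2)c1>>CC(=O)N(C)c1ccc[c:6]([N:2]=[C:7]=[O:5])c1.O=[C:3]=[O:1]`.

As drawn, from left to right, this step is a loss of carbon dioxide from a dioxazolone to an isocyanate (the Lossen type).

Four bonds change as drawn: C6-N2 forms, while C6-C7, N2-O1 and C3-O5 break. C3 and O1 end up in the carbon dioxide, and N2, C7 and O5 end up in the isocyanate.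

From the structures, what would one expect? The forecaster reasoned that N2-O1 was the weakest link and that the ring would unzip once it stretched. It expected N2-O1 and C3-O5 to be well stretched at the saddle point while the shift of the aryl group had barely begun. The migration should then unfold behind the saddle point, and the path should run in two stages through one transition state. Because ring cleavage would be advanced and the migration would not, the transition state should sit midway between reactant and product. The forecaster pictured the aryl ring bridging C7 and N2. It expected C6-C7 and C6-N2 to change together. The forecaster judged that the barrier would come from breaking N2-O1 and C3-O5 with no strong release until carbon dioxide departed.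

Now we turn to the calculation. Throughout, barriers are counted from the minimum at the reactant end of the path; unless something else is named they are given in electronic energy, in the gas phase, at B3LYP-D3(BJ)/def2-SVP. Bond orders are Wiberg bond orders in the IAO basis and charges are IAO charges.

Where does the transition state lie? The transition state lies at 36% of the stretch of the path in which the bonds change. Watching N2-O1 and C3-O5 against C6-N2 and C6-C7, we find that 36% into the stretch of the path in which the bonds change, the electronic energy at B3LYP-D3(BJ)/def2-SVP in the gas phase stands at 42.1 kcal/mol above the minimum at the reactant end of the path; C6-N2 is 2.15 Å long (bond order 0.16), C6-C7 is 1.53 Å long (0.85), N2-O1 is 1.93 Å long (0.35), C3-O5 is 2.15 Å long (0.19). On the place of the saddle point, the blind forecast that the transition state would be central holds: judged by how far the bond changes have come at the transition state, 45% on average (under 40% early, over 60% late), the transition state is central; the per cent of the stretch says where it lies on the way, which is another measure.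

How high is that saddle point? The calculation arrives at a barrier in electronic energy above the minimum at the reactant end of the path at ωB97M-V/def2-TZVP//B3LYP-D3(BJ)/def2-SVP in the gas phase that comes to 44.7 kcal/mol. The path itself has a barrier in electronic energy above the minimum at the reactant end of the path at B3LYP-D3(BJ)/def2-SVP in the gas phase that comes to 42.1 kcal/mol. The blind forecast of 34.0 kcal/mol for the barrier in electronic energy above the minimum at the reactant end of the path at B3LYP-D3(BJ)/def2-SVP in the gas phase lies 8.1 kcal/mol under the calculated value.

Which changes sooner, N2-O1 or C6-N2? Along the path N2-O1 changes before C6-N2. N2-O1 is half changed at 30% of the stretch of the path in which the bonds change, and C6-N2 is half changed at 61% of that stretch. For C6-C7 and C6-N2, the blind forecast that the two bonds would change together along the path is left without a verdict here. The forecast that the path would run in two stages does not hold: the path runs in one stage.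

Turning to C6-N2 and C6-C7, we see that 76% into the stretch of the path in which the bonds change, the electronic energy at B3LYP-D3(BJ)/def2-SVP in the gas phase stands at 5.7 kcal/mol above the minimum at the reactant end of the path; C6-N2 is 1.59 Å long (bond order 0.77), C6-C7 is 1.79 Å long (0.28), N2-O1 is 2.54 Å long (0.00), C3-O5 is 2.51 Å long (0.02).

At 76% of that stretch the path is not yet at its end: the energy there lies 51.9 kcal/mol above the minimum at the product end of the path. The whole step has a reaction energy of -46.2 kcal/mol in electronic energy between the minima at the two ends of the path at B3LYP-D3(BJ)/def2-SVP in the gas phase.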